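What changes in this step, `CC(=O)N[C@H]1C[C@@H:1]2[N:7]=[N:9][C@@:4]1(C)[N:2]=[N:6]2>>CC(=O)N[C@H]1C[CH:1]=[N:7][N:9]=[C:4]1C.[N:6]#[N:2]`?

As drawn, from left to right, this step is a retro-Diels-Alder loss of dinitrogen from the bicyclic adduct of an azine and an alkene.

Start at the two carbons that lose a nitrogen. C4 carries a methyl group and is bonded to the ring carbon that bears the acetamido group, whose nitrogen holds one hydrogen. C1 carries one hydrogen and is bonded to a methylene group, and that methylene group is bonded in turn to the carbon with the acetamido group. The reactant is bicyclic: C1 and C4 are its bridgeheads, joined by three bridges of two atoms each. One bridge is the pair N2 and N6, drawn with a double bond between them. The second is the pair N7 and N9, also drawn with a double bond. The third is the pair of carbons just described.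

On the product side, C4-N2 breaks and N6-C1 breaks. N2-N6 rises to a triple bond. The pair N2 and N6 is the dinitrogen molecule of the product side. C4-N9 rises to a double bond, C1-N7 rises to a double bond, and N7-N9 drops to a single bond. The other product is a single six-membered ring that holds two neighbouring nitrogen atoms.

Reaction energies are differences between the separate, relaxed molecules of the two sides; all energies are electronic energies in the gas phase; only the level of the energy changes: the geometries are those of B3LYP-D3(BJ)/def2-SVP.

The reaction energy of this step is -37.4 kcal/mol at B3LYP/def2-SVP, -32.1 kcal/mol at B3LYP-D3(BJ)/def2-SVP: the reaction energy shifts by +5.3 kcal/mol.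

For this class (538 counted steps), the shift has a median of +5.4 kcal/mol, eight of ten from +4.8 kcal/mol to +5.9 kcal/mol; this step is among those counted and lies inside that span.

For a further step in this class, add 5.4 kcal/mol to the value at B3LYP/def2-SVP, and the result estimates its reaction energy at B3LYP-D3(BJ)/def2-SVP, give or take 0.6 kcal/mol (how far the span above reaches from its median); the margin tells how well the one level can stand in for the other in this class, not how accurate either is.

For this step the rule yields -37.4 kcal/mol plus 5.4 kcal/mol, that is -32.0 kcal/mol, against -32.1 kcal/mol at B3LYP-D3(BJ)/def2-SVP; 0.1 kcal/mol apart, inside the margin.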